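`COC(=O)[c:5]1c(=O)o[cH:4][cH:1][cH:8]1.FC(F)(F)C(F)(F)[CH:2]=[CH2:3]`

What has to happen to the bonds in this step, and how high is its barrier?

C5-C2 and C4-C3 are the two bonds to make in this reaction: `COC(=O)[c:5]1c(=O)o[cH:4][cH:1][cH:8]1.FC(F)(F)C(F)(F)[CH:2]=[CH2:3]>>COC(=O)[C@@:5]12C(=O)O[C@@H:4]([CH:1]=[CH:8]1)[CH2:3][C@H:2]2C(F)(F)C(F)(F)F`. The step drawn here, read from left to right, is a Diels-Alder reaction of a 2-pyrone with an alkene.

Take the pyrone, `COC(=O)[c:5]1[cH:8][cH:1][cH:4]oc1=O`. It is a six-membered ring of five carbons and one oxygen, with a carbonyl carbon standing in the ring between that oxygen and C5. C5 carries a methyl ester group, C4 is bonded to the ring oxygen, and C4, C1 and C8 each carry one hydrogen. Written with localised double bonds, the ring has C5-C8 and C1-C4 as its double bonds, joined through the single bond C8-C1. The alkene, `[CH2:3]=[CH:2]C(F)(F)C(F)(F)F`, has C2-C3 as its double bond. C2 bears a pentafluoroethyl group and one hydrogen, and C3 is a methylene end.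

As the two new bonds form, C5-C8, C1-C4 and C2-C3 each drop to a single bond, and C8-C1 rises to a double bond. The product, `COC(=O)[C@@:5]12[CH:8]=[CH:1][C@@H:4]([CH2:3][C@H:2]1C(F)(F)C(F)(F)F)OC2=O`, holds a new six-membered carbon ring of C5, C8, C1, C4, C3 and C2, and the carbonyl carbon and ring oxygen now form a bridge between C5 and C4. C5 bears the ester group, the bridge carbonyl, C8 and C2. C4 bears one hydrogen, the bridge oxygen, C1 and C3. C2 bears the pentafluoroethyl group, one hydrogen, C3 and C5.

In this class two molecules meet at the saddle point; its barriers here are measured from the separated molecules, at B3LYP-D3(BJ)/def2-SVP, gas phase, on that level's own geometries and harmonic frequencies. Zero-point energy is what a molecule's vibrations keep at absolute zero; a barrier takes in its change from starting point to saddle point. +1.3 kcal/mol: that is the correction of this step, whose barrier is 12.9 kcal/mol in electronic energy and 14.2 kcal/mol with zero-point energy. Counted over 180 of the class's steps, the correction has a median of +1.5 kcal/mol; the middle four fifths reach from +1.3 kcal/mol to +1.7 kcal/mol; the step told here lies at the lower end of that range. An estimate for a further step of the class: its electronic barrier and 1.5 kcal/mol on top, give or take 0.2 kcal/mol; at least four counted steps in five bear that out. Applied here the rule yields 14.4 kcal/mol, the calculation 14.2 kcal/mol; that leaves 0.2 kcal/mol, which is inside the margin.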